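Question: in this step, which bonds change between which atoms, what do the reacting atoms carry, and how high is the barrier? In the reaction `C[C@:7]1([CH:3]=O)[CH:5]=[CH:1][CH:4]=[C:9]1C(F)(F)F>>C[C:7]1=[C:9](C(F)(F)F)[CH:4]=[CH:1][C@@H:5]1[CH:3]=O`, the reacting carbon C7 carries a methyl group and a formyl group whose carbon is C3, and its ring neighbour C9 carries the trifluoromethyl group. The step drawn here, read from left to right, is a [1,5]-sigmatropic shift of an acyl group around a cyclopentadiene ring. The reactant is a cyclopentadiene with five ring carbons. Round the ring the atoms run C7, C5, C1, C4, C9 and back to C7. C7 is the one ring atom with four single bonds, and its four neighbours are the methyl carbon, C3, C5 and C9. It is a stereocentre as drawn. The two ring double bonds are C5-C1 and C4-C9, joined by the single bond C1-C4. C5, C1 and C4 each carry one hydrogen. C3 carries one hydrogen and a doubly bonded oxygen, and both stay on it through the step. The formyl group is the group that shifts: C3-C7 breaks and C3-C5 forms. In the same step, C7-C9 rises to a double bond and C1-C4 rises to a double bond, while C5-C1 drops to a single bond and C4-C9 drops to a single bond. In the product the saturated ring atom is C5, now a stereocentre bearing its hydrogen and the formyl group, and C7 bears the methyl group on its new double bond to C9, which keeps the trifluoromethyl group. On geometries from B3LYP-D3(BJ)/def2-SVP throughout: electronic energies in the gas phase, with barriers from the reactant at its lowest located minimum. At B3LYP-D3(BJ)/def2-SVP this step's barrier is 14.2 kcal/mol, at ωB97M-V/def2-TZVP 14.4 kcal/mol: a move by +0.2 kcal/mol. Eight of ten of the 136 steps of its class computed alike show a move between 0.0 kcal/mol and +3.3 kcal/mol, with a median of +2.2 kcal/mol: this step lies inside that span. In eight of ten or more of these steps the class's median, added to the barrier at B3LYP-D3(BJ)/def2-SVP, gave the barrier at ωB97M-V/def2-TZVP to within 2.2 kcal/mol: on a next step of the class computed alike allow for that much. For this step too the sum came within the allowance: 16.4 kcal/mol, 2.0 kcal/mol from its barrier at ωB97M-V/def2-TZVP; with nothing added the two barriers lie 0.2 kcal/mol apart; this step is itself among the 136 steps counted.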